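The forecaster saw the structures and the list of changing bonds; it saw no number from any calculation. The reaction is `C[C:7](C)([C:1]#[CH:5])[O:2][CH3:9]>>[O:2]=[CH2:9].C[C:7](C)=[C:1]=[CH2:5]`.

Read from the drawing, H9 leaves the methoxy carbon C9 and lands on the terminal alkyne carbon C5, so C5-H9 forms and C9-H9 breaks. O2-C7 breaks in the same step. C9-O2 rises to a double bond, which gives formaldehyde. C7-C1 rises to a double bond and C1-C5 goes from a triple to a double bond, which gives the allene. The six atoms H9, C9, O2, C7, C1 and C5 make up the ring of the transition state.

What can be said of the barrier from the drawing alone? The forecaster reasoned that the methoxy carbon-hydrogen bonds were strong and gave no conjugative help. It judged the terminal alkyne carbon to be a decent acceptor for the hydrogen. The forecaster expected the tertiary propargylic carbon to lower the barrier a little relative to a primary ether. From that it guessed a figure for the barrier. For the geometry the forecaster pictured a fairly synchronous arrangement. It expected C9-H9 to be stretched and O2-C7 to be elongated, and it guessed a length for each. The forecaster reasoned that balanced bond changes would place the transition state in the central region of the path.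

How high is the barrier? An energy needs its terms fixed: energies are given in electronic energy at ωB97M-V/def2-TZVP//B3LYP-D3(BJ)/def2-SVP in the gas phase, unless something else is named, and a barrier is counted from the minimum at the reactant end of the path. On the geometries optimised at B3LYP-D3(BJ)/def2-SVP, the saddle point's and those of the minima on both sides, the barrier in electronic energy above the minimum at the reactant end of the path in the gas phase comes to 38.5 kcal/mol at B3LYP-D3(BJ)/def2-SVP, 48.7 kcal/mol at M06-2X/def2-TZVP and 46.9 kcal/mol at ωB97M-V/def2-TZVP. The blind forecast of 42.0 kcal/mol for the barrier in electronic energy above the minimum at the reactant end of the path at ωB97M-V/def2-TZVP//B3LYP-D3(BJ)/def2-SVP in the gas phase lies 4.9 kcal/mol under the calculated value.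

What separates the two ends of the path? The calculation arrives at a reaction energy of 3.3 kcal/mol in electronic energy between the minima at the two ends of the path at ωB97M-V/def2-TZVP//B3LYP-D3(BJ)/def2-SVP in the gas phase.

Which lengths does the saddle point carry? Take the carbon-hydrogen bond that breaks. The optimised structures have C9-H9 at 1.11 Å at the reactant end of the path and C9-H9 at 1.31 Å at the transition state. The forecast of 1.33 Å for C9-H9 is 0.02 Å longer than the calculated value and counts as a hit.

The carbon-oxygen bond needs the same two numbers. The path begins with O2-C7 at 1.43 Å at the reactant end of the path, and the saddle point has O2-C7 at 1.89 Å at the transition state. The forecast of 2.00 Å for O2-C7 is 0.11 Å longer than the calculated value and counts as a hit.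

What of the bond that forms? The saddle point has C5-H9 at 1.40 Å, and the path ends with C5-H9 at 1.10 Å at the product end of the path. C9-H9 at the transition state, 1.31 Å, is shorter than C5-H9, 1.40 Å.

Lengths need a second measure beside them: by bond order is meant the Wiberg bond order in the IAO basis, by charge the IAO charge, at B3LYP-D3(BJ)/def2-SVP. The bond order of O2-C7 at the transition state, 0.45, is smaller than that of C9-H9, 0.53. The new bond stands with C5-H9 with a bond order of 0.39 at the transition state. The three bonds that change their order appear as C9-O2 with a bond order of 1.33, C7-C1 with a bond order of 1.35 and C1-C5 with a bond order of 2.36.

Has charge shifted on the two atoms of the nascent carbonyl? The calculation assigns a charge of -0.17 e on C9 at the reactant end of the path and a charge of -0.39 e on O2. Beside these stand a charge of -0.07 e on C9 at the transition state and a charge of -0.43 e on O2.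

Does the path hold any intermediate stop? Along the path the bonds change in one stage. How far has each bond come at the saddle point? C5-H9 has made 42% of its change in bond order at the transition state, and C9-H9 has made 44% of its change in bond order. At the transition state, C9-H9 and C5-H9 are about equally far along. O2-C7 has made 53% of its change in bond order at the transition state, and on average the three forming and breaking bonds stand at 46% of their change in bond order.

As for where the saddle point sits on the path, the blind forecast that the transition state would be central holds: the saddle point is central.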